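The ring of `COC(OC)[C@@:9]1(C)[CH2:4][O:8][C:2]1=O` has four atoms: C9, C4, O8 and C2. C9 is a quaternary carbon that bears a methyl group and a dimethoxymethyl group, and it is bonded to C4 and C2. C4 is a methylene carbon next to the ring oxygen O8. O8 is bonded to C2, the carbonyl carbon, which closes the ring back to C9. The step as drawn is `COC(OC)[C@@:9]1(C)[CH2:4][O:8][C:2]1=O>>COC(OC)[C:9](C)=[C:2]=O.[CH2:4]=[O:8]`. Reading the two sides against each other, C9-C4 breaks and O8-C2 breaks. C9-C2 rises to a double bond, and C4-O8 rises to a double bond. The methyl and dimethoxymethyl groups remain on C9. The step drawn here, read from left to right, is a [2+2] cycloreversion of a beta-lactone to a ketene and a carbonyl compound.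

The saddle point and the minima on both sides were optimised at B3LYP-D3(BJ)/def2-SVP in gas phase, and every other level here is a single point on those geometries. How high is the barrier of this step, what does the reaction energy come to, and how far do the numbers differ from level to level? Barriers are counted from the reactant at its lowest located minimum; unless something else is named they are given in electronic energy, in the gas phase, at B3LYP-D3(BJ)/def2-SVP. The calculation arrives at a 59.3 kcal/mol barrier in electronic energy above the reactant at its lowest located minimum at B3LYP-D3(BJ)/def2-SVP in the gas phase. For the step as a whole there is a 40.5 kcal/mol reaction energy in electronic energy between the separate, relaxed molecules of the two sides at B3LYP-D3(BJ)/def2-SVP in the gas phase.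

The next single point keeps the basis set and leaves out the dispersion term. It yields a 60.2 kcal/mol barrier in electronic energy above the reactant at its lowest located minimum at B3LYP/def2-SVP//B3LYP-D3(BJ)/def2-SVP in the gas phase. The two sides of the step stand at a 35.7 kcal/mol reaction energy in electronic energy between the separate, relaxed molecules of the two sides at B3LYP/def2-SVP//B3LYP-D3(BJ)/def2-SVP in the gas phase. How far does the dispersion term move the barrier? At B3LYP-D3(BJ)/def2-SVP, in electronic energy, the D3(BJ) dispersion term moves the barrier, counted from the reactant at its lowest located minimum, by 0.9 kcal/mol, which counts as about the same.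

The dispersion term then returns, and the basis set changes. This single point yields a 55.9 kcal/mol barrier in electronic energy above the reactant at its lowest located minimum at B3LYP-D3(BJ)/def2-TZVP//B3LYP-D3(BJ)/def2-SVP in the gas phase. For the two sides it gives a 33.8 kcal/mol reaction energy in electronic energy between the separate, relaxed molecules of the two sides at B3LYP-D3(BJ)/def2-TZVP//B3LYP-D3(BJ)/def2-SVP in the gas phase. What is the shift against the level of the geometry? In electronic energy in the gas phase, the change from B3LYP-D3(BJ)/def2-SVP to B3LYP-D3(BJ)/def2-TZVP//B3LYP-D3(BJ)/def2-SVP lowers the barrier, counted from the reactant at its lowest located minimum, by 3.3 kcal/mol.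

Two further levels remain, both single points on the same geometries. The first of them yields a 63.5 kcal/mol barrier in electronic energy above the reactant at its lowest located minimum at ωB97M-V/def2-TZVP//B3LYP-D3(BJ)/def2-SVP in the gas phase. The two sides stand at a 41.3 kcal/mol reaction energy in electronic energy between the separate, relaxed molecules of the two sides at ωB97M-V/def2-TZVP//B3LYP-D3(BJ)/def2-SVP in the gas phase. For the shift, in electronic energy in the gas phase, the change from B3LYP-D3(BJ)/def2-SVP to ωB97M-V/def2-TZVP//B3LYP-D3(BJ)/def2-SVP raises the barrier, counted from the reactant at its lowest located minimum, by 4.2 kcal/mol.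

The last single point comes to a 65.1 kcal/mol barrier in electronic energy above the reactant at its lowest located minimum at ωB97X-D/6-311+G(d,p)//B3LYP-D3(BJ)/def2-SVP in the gas phase. The two sides stand at a 40.6 kcal/mol reaction energy in electronic energy between the separate, relaxed molecules of the two sides at ωB97X-D/6-311+G(d,p)//B3LYP-D3(BJ)/def2-SVP in the gas phase. For the shift once more, in electronic energy in the gas phase, the change from B3LYP-D3(BJ)/def2-SVP to ωB97X-D/6-311+G(d,p)//B3LYP-D3(BJ)/def2-SVP raises the barrier, counted from the reactant at its lowest located minimum, by 5.8 kcal/mol.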